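In `CC(=O)[N-:1][N+:3](C)=[CH2:7]` an acetyl group sits on N1, which carries the formal negative charge, while N3 carries the formal positive charge, a methyl group and a double bond to the methylene carbon C7. In `C1CC1[C:9]#[CH:5]` a cyclopropyl group sits on the alkyne carbon C9, and the other alkyne carbon, C5, is terminal and carries one hydrogen. The step as drawn is `CC(=O)[N-:1][N+:3](C)=[CH2:7].C1CC1[C:9]#[CH:5]>>CC(=O)[N:1]1[N:3](C)[CH2:7][CH:5]=[C:9]1C1CC1`. The step drawn here, read from left to right, is a 1,3-dipolar cycloaddition of an azomethine imine to an alkyne. Two bonds form. C7-C5 forms between the methylene carbon and the terminal alkyne carbon. N1-C9 forms between the nitrogen that carries the acetyl group and the alkyne carbon that carries the cyclopropyl group. C7-N3 drops to a single bond, and C5-C9 drops to a double bond. The product `CC(=O)[N:1]1[C:9](C2CC2)=[CH:5][CH2:7][N:3]1C` is neutral as drawn and contains a new five-membered ring of N1, N3, C7, C5 and C9, in which C7 is a methylene carbon between N3 and C5. Electronic energies in the gas phase, barriers from the separated molecules; both levels on geometries from B3LYP-D3(BJ)/def2-SVP. -8.7 kcal/mol: by so much this step's barrier moves from B3LYP/def2-SVP, 14.5 kcal/mol, to B3LYP-D3(BJ)/def2-SVP, 5.8 kcal/mol. The class's own record, 54 steps computed alike: a median move of -7.6 kcal/mol, eight of ten from -9.3 kcal/mol to -6.8 kcal/mol: this step lies inside that span. What carries over to a next step computed alike is the barrier at B3LYP/def2-SVP plus the class's median, with an allowance of 1.7 kcal/mol, as an estimate of the barrier at B3LYP-D3(BJ)/def2-SVP: in the class itself that held for eight of ten or more of the steps. This step's own barriers, 14.5 kcal/mol at B3LYP/def2-SVP and 5.8 kcal/mol at B3LYP-D3(BJ)/def2-SVP, differ by 8.7 kcal/mol; with the median added the sum reads 6.9 kcal/mol and misses by 1.1 kcal/mol: within the allowance. The 54 steps counted include this step.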